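`O=c1o[cH:6][cH:2][cH:5][c:7]1C(F)(F)F.CO[C:9]#[C:1]C`

The bonds C7-C1 and C6-C9 have to be made, and none has to break outright, in `O=c1o[cH:6][cH:2][cH:5][c:7]1C(F)(F)F.CO[C:9]#[C:1]C>>CO[C:9]1=[C:1](C)[C@:7]2(C(F)(F)F)C(=O)O[C@H:6]1[CH:2]=[CH:5]2`. The step drawn here, read from left to right, is a Diels-Alder reaction of a 2-pyrone with an alkyne. The pyrone is a six-membered ring of one oxygen and five carbons. Its ring oxygen is bonded to the carbonyl carbon and to C6, and from C6 the ring runs through C2 and C5 to C7, which is bonded to the carbonyl carbon. C6, C2 and C5 each carry one hydrogen, and C7 carries the trifluoromethyl group. In the alkyne, C1 and C9 are the triply bonded pair: C9 carries a methoxy group and C1 a methyl group. Written with alternating bonds, the pyrone ring has double bonds at C2-C6 and C7-C5 and a single bond at C5-C2. On the product side, C2-C6 drops to a single bond, C7-C5 drops to a single bond, and C5-C2 rises to a double bond. C1-C9, triple in the alkyne, is a double bond in the product. The product is bicyclic, with C7 and C6 as its bridgeheads. Three bridges of two atoms each link them: C1 with C9, C5 with C2, and the carbonyl carbon with the ring oxygen. C7 has four carbon neighbours: C1, C5, the carbonyl carbon and the carbon of the trifluoromethyl group. C6 is bonded to C9, C2, the ring oxygen and its hydrogen. Both bridgeheads are drawn as stereocentres. The comparison is of electronic energies in the gas phase; a reaction energy is the difference between the separate, relaxed molecules of the two sides; only the level of the energy changes: the geometries are those of B3LYP-D3(BJ)/def2-SVP. At B3LYP-D3(BJ)/def2-SVP this step's reaction energy is -42.4 kcal/mol; at B3LYP-D3(BJ)/def2-TZVP it is -34.5 kcal/mol: the reaction energy shifts by +7.9 kcal/mol. Over 389 counted steps of this class, the median shift is +7.0 kcal/mol and eight of ten fall between +6.3 kcal/mol and +8.0 kcal/mol; this step, one of those counted, lies inside that span. On a further step of the class, the class's rule gives its reaction energy at B3LYP-D3(BJ)/def2-TZVP as the one at B3LYP-D3(BJ)/def2-SVP plus 7.0 kcal/mol, give or take 1.0 kcal/mol, as far as that span reaches from the median; such a margin covers the move from one level to the other and says nothing of the error left at the second. On this step: -42.4 kcal/mol plus 7.0 kcal/mol gives -35.4 kcal/mol, against -34.5 kcal/mol at B3LYP-D3(BJ)/def2-TZVP, a gap of 0.9 kcal/mol, inside the margin. B3LYP-D3(BJ)/def2-TZVP puts this step's reaction energy too high: on the same geometries ωB97M-V/def2-TZVP gives -45.4 kcal/mol.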